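`C=C1C[C@H]([C@H](CCC)[OH:8])OC1=O.Cn1cc[n+:4]([C:7](C)=O)c1.C[C:6](=O)[O-:5]`

Where does H8 sit at the transition state of this step, on O8 or on O5?

I write the step down: `C=C1C[C@H]([C@H](CCC)[OH:8])OC1=O.Cn1cc[n+:4]([C:7](C)=O)c1.C[C:6](=O)[O-:5]>>C=C1C[C@H]([C@H](CCC)[O:8][C:7](C)=O)OC1=O.C[C:6](=O)[OH:5].Cn1cc[n:4]c1`

The drawing shows an acyl transfer from an acyl imidazolium ion to an alcohol, with a carboxylate taking the proton.

Now I read the structures. The substrate bears O8, and O8 carries H8. The carbon holding O8 also holds a propyl chain. Its other neighbour belongs to a five-membered ring with a ring oxygen, a carbonyl group and a methylene group. None of those ring atoms bears a label.

In the acetyl methylimidazolium, C7 is the carbonyl carbon of the acetyl group. C7 is bonded to N4, a member of a five-membered ring. N4 carries the formal positive charge as drawn. In the acetate, O5 carries the formal negative charge and is bonded to C6.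

What has to change? O8-C7 forms. H8-O5 forms. C7-N4 breaks. O8-H8 breaks. So C7 trades N4 for O8, and H8 trades O8 for O5. On the product side, the ring with N4 is neutral and the acetate has become acetic acid.

That leaves open questions. How far apart are O8 and H8 in the transition state? How far is H8 from O5? What do the distances around C7 look like?

I take H8 now. In the calculation, the reactant has O8-H8 at 1.00 Å at the path's start. The saddle point shows O8-H8 at 1.21 Å in the transition state and H8-O5 measuring 1.20 Å in the transition structure. The product has H8-O5 of length 0.98 Å at the product end.

Next comes C7. In the reactant I find C7-N4 at 1.45 Å at the path's reactant end. The computed saddle point shows O8-C7 of length 1.95 Å in the transition structure and C7-N4 measuring 1.52 Å at the saddle. The product carries an O8-C7 separation of 1.37 Å at the path's end.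

Distances alone leave me asking how much bond each contact holds. One note on the yardstick: Wiberg bond orders stem from GFN2-xTB.

Back to H8. The computed saddle point has an O8-H8 bond order of 0.38 at the transition state and an H8-O5 bond order of 0.44. Around C7, I read an O8-C7 bond order of 0.31 and a C7-N4 bond order of 0.82. What about the acetate itself? There I note a C6-O5 bond order of 1.33.

Now I turn to energies, with one note: numbers mean gas-phase electronic energy, counted from the path's first minimum; at the reactant end the molecules form one complex.

Energies and coordinates were produced by a neural network potential, OrbMol v2. The potential mimics ωB97M-V with def2-TZVPD. A small network taught on like steps at the potential's target DFT level adjusted the electronic energies and left the geometries unchanged.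

How high is the saddle point? The computation gives a barrier of 8.3 kcal/mol. And where does the step come out? For the whole step I write down a reaction energy of -16.1 kcal/mol between the path's two minima, the products lying together as one complex. A single conformer and arrangement of the partners was followed, and a lower one is not ruled out. Zero-point energy is not part of the electronic energies, and a hydrogen moves in this step. The path ends with the imidazole off the carbon, and a shallow adduct in between cannot be ruled out at the reference level.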